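`Cn1cc[n:9]c1.COC(=O)[CH2:4][Cl:5]`

Let us start with what stands on the board. On the left we have a five-membered ring with two nitrogens, one of which carries a methyl group. The other ring nitrogen, N9, carries no substituent and is bonded to two ring carbons. Its partner is a chain in which the methylene carbon C4 has two neighbours of interest: the chlorine Cl5 and the carbonyl carbon of a methyl ester group. We write the whole step as `Cn1cc[n:9]c1.COC(=O)[CH2:4][Cl:5]>>COC(=O)[CH2:4][n+:9]1ccn(C)c1.[Cl-:5]`. As drawn, from left to right, this step is a Menshutkin-type alkylation of an azine or azole at nitrogen by an alkyl halide. The bond N9-C4 forms and the bond C4-Cl5 breaks. On the right we see a ring with a positive charge and a separate chloride ion.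

What should a reader of this drawing expect? The forecaster pictured N9 attacking C4 from the side opposite Cl5. The forecaster reasoned that a primary carbon would let the ring nitrogen approach freely. It reasoned that the ester carbonyl would delocalize the charge building on the carbon framework. The forecaster expected the methylated nitrogen to share the developing positive charge across the ring. It judged that chloride would be a good leaving group. The forecaster concluded that these groups would favour the step. The forecaster argued that the polar continuum would stabilize the transition state and the products. It reasoned that a strong carbon-nitrogen bond would be gained at the cost of a weaker carbon-chlorine bond. It expected a step that would run downhill in electronic energy.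

Now we need to agree on our terms: unless the sentence names something else, read every energy as electronic energy at ωB97M-V/def2-TZVP on geometries from B3LYP-D3(BJ)/ma-def2-SVP (with p functions on hydrogen) in a conductor-like polarizable continuum model of acetonitrile and every barrier as measured from the separated molecules; the geometries were optimised in that medium too. The calculation gives this saddle point a barrier of 16.2 kcal/mol in electronic energy above the separated molecules at ωB97M-V/def2-TZVP//B3LYP-D3(BJ)/ma-def2-SVP (with p functions on hydrogen) in a conductor-like polarizable continuum model of acetonitrile. As for that height, the blind forecast of 19.0 kcal/mol for the barrier in electronic energy above the separated molecules at ωB97M-V/def2-TZVP//B3LYP-D3(BJ)/ma-def2-SVP (with p functions on hydrogen) in a conductor-like polarizable continuum model of acetonitrile was 2.8 kcal/mol too high.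

We have one saddle point, and now we quote it in several kinds of energy. With zero-point energy included, we write a barrier of 16.7 kcal/mol in electronic energy with zero-point energy above the separated molecules at ωB97M-V/def2-TZVP//B3LYP-D3(BJ)/ma-def2-SVP (with p functions on hydrogen) in a conductor-like polarizable continuum model of acetonitrile. For enthalpy, the board shows a barrier of 16.9 kcal/mol in enthalpy above the separated molecules at ωB97M-V/def2-TZVP//B3LYP-D3(BJ)/ma-def2-SVP (with p functions on hydrogen) in a conductor-like polarizable continuum model of acetonitrile. The free-energy column opens with a barrier of 27.8 kcal/mol in free energy (harmonic, 1 atm) above the separated molecules at ωB97M-V/def2-TZVP//B3LYP-D3(BJ)/ma-def2-SVP (with p functions on hydrogen) in a conductor-like polarizable continuum model of acetonitrile. Going from electronic energy to free energy (harmonic, 1 atm) at B3LYP-D3(BJ)/ma-def2-SVP (with p functions on hydrogen) in a conductor-like polarizable continuum model of acetonitrile raises the barrier, counted from the separated molecules, by 11.6 kcal/mol.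

Let us pause over the soft vibrations. The treatment of low modes after Grimme places the entropy of each vibration between that of a harmonic oscillator and that of a free rotor, the closer to the rotor the softer the vibration, while zero-point energy and enthalpy stay harmonic. With that treatment, we note a barrier of 29.1 kcal/mol in free energy (low modes after Grimme, 1 atm) above the separated molecules at ωB97M-V/def2-TZVP//B3LYP-D3(BJ)/ma-def2-SVP (with p functions on hydrogen) in a conductor-like polarizable continuum model of acetonitrile.

The standard state comes next. The harmonic column now reads as a barrier of 25.9 kcal/mol in free energy (harmonic, 1 M) above the separated molecules at ωB97M-V/def2-TZVP//B3LYP-D3(BJ)/ma-def2-SVP (with p functions on hydrogen) in a conductor-like polarizable continuum model of acetonitrile. Its partner under the Grimme treatment is a barrier of 27.2 kcal/mol in free energy (low modes after Grimme, 1 M) above the separated molecules at ωB97M-V/def2-TZVP//B3LYP-D3(BJ)/ma-def2-SVP (with p functions on hydrogen) in a conductor-like polarizable continuum model of acetonitrile.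

Now we leave the kind of energy alone and vary the method. On the geometries optimised at B3LYP-D3(BJ)/ma-def2-SVP (with p functions on hydrogen), the saddle point's and those of the minima on both sides, the barrier in electronic energy above the separated molecules in a conductor-like polarizable continuum model of acetonitrile comes to 8.9 kcal/mol at B3LYP-D3(BJ)/ma-def2-SVP (with p functions on hydrogen), 17.3 kcal/mol at M06-2X/def2-TZVP, 17.0 kcal/mol at ωB97X-D/def2-TZVP and 16.2 kcal/mol at ωB97M-V/def2-TZVP.

Where does the step lead? The path ends with a reaction energy that comes to -19.1 kcal/mol in electronic energy between the minima at the two ends of the path at ωB97M-V/def2-TZVP//B3LYP-D3(BJ)/ma-def2-SVP (with p functions on hydrogen) in a conductor-like polarizable continuum model of acetonitrile. The geometry's own method gives a reaction energy that comes to -27.2 kcal/mol in electronic energy between the minima at the two ends of the path at B3LYP-D3(BJ)/ma-def2-SVP (with p functions on hydrogen) in a conductor-like polarizable continuum model of acetonitrile. The separated species show a reaction energy that comes to -16.1 kcal/mol in electronic energy between the separate, relaxed molecules of the two sides at ωB97M-V/def2-TZVP//B3LYP-D3(BJ)/ma-def2-SVP (with p functions on hydrogen) in a conductor-like polarizable continuum model of acetonitrile. The blind forecast of -8.0 kcal/mol for the reaction energy in electronic energy between the separate, relaxed molecules of the two sides at ωB97M-V/def2-TZVP//B3LYP-D3(BJ)/ma-def2-SVP (with p functions on hydrogen) in a conductor-like polarizable continuum model of acetonitrile was 8.1 kcal/mol too high.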